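Note to self, start with the groups at the reacting atoms, as drawn: `COC(=O)[C:8]1=[C:1](F)[C@H:2]2O[C@@H:6]1[CH:9]=[CH:5]2>>COC(=O)[c:8]1[c:1](F)[cH:2]o[cH:6]1.[CH:5]#[CH:9]`. The step drawn here, read from left to right, is a retro-Diels-Alder loss of an alkyne from a 7-oxanorbornadiene to a furan.

The reactant `COC(=O)[C:8]1=[C:1](F)[C@@H:2]2[CH:5]=[CH:9][C@H:6]1O2` is a bicycle with two bridgehead carbons, C2 and C6, each bearing one hydrogen. Three bridges join them. The one-atom bridge is the oxygen, bonded to both C2 and C6. One two-carbon bridge is the double bond between C1 and C8, and this is where the substituents are: C1 carries the fluorine and is the neighbour of C2, while C8 carries the methyl ester, attached through its carbonyl carbon, and is the neighbour of C6. The other two-carbon bridge is the double bond between C9 and C5, with a hydrogen on each carbon and nothing else; C5 is bonded to C2 and C9 to C6. The bridgeheads are therefore different: C2 has the fluorine-bearing carbon beside it, C6 the ester-bearing carbon.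

Two bonds break, C2-C5 and C6-C9, the two single bonds that tie the unsubstituted bridge to the bridgeheads. No pair of atoms that is unbonded in the reactant becomes bonded here; every other change falls on a bond already drawn. C9-C5 rises to a triple bond. C2-C1 rises to a double bond, C8-C6 rises to a double bond, and C1-C8 drops to a single bond. Both carbon-oxygen bonds of the bridge are untouched.

What is new on the right is a pair of molecules: the furan `COC(=O)c1cocc1F`, a five-membered ring with two ring double bonds, with fluorine and ester on neighbouring ring carbons, and the bare alkyne `C#C`.

Counted from the reactant at its lowest located minimum; in this class one molecule passes through the saddle point; all at B3LYP-D3(BJ)/def2-SVP, geometries and harmonic frequencies too, as an ideal gas at 298.15 K and 1 atm. A Gibbs free energy of activation adds to the electronic barrier the changes in zero-point energy, thermal enthalpy and, times minus the temperature, entropy. This reaction's barrier: 38.7 kcal/mol in electronic energy, 34.8 kcal/mol in free energy; the correction is -3.9 kcal/mol. The entropy term alone comes to -1.1 kcal/mol: a single molecule keeps its translation and nearly all its rotation on the way to the saddle point. 196 reactions counted for the class: a median correction of -3.8 kcal/mol, four in five between -4.4 kcal/mol and -3.0 kcal/mol; here it lies inside that range. Among these reactions a correction of -3.8 kcal/mol brought the electronic barrier to the one in free energy, within a margin of 0.8 kcal/mol, in at least four cases in five. Here: 34.9 kcal/mol with the median correction, 34.8 kcal/mol by the calculation: 0.1 kcal/mol apart, inside the margin.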